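Start at the reactant end, with every bond still as drawn. The molecule is `C=[C:9](C[CH:7]=[C:8](N)N)[NH:2]N`. C9 is the inner carbon of a terminal alkene and carries the hydrazine nitrogen N2. One methylene group links C9 to C7, and C7 is doubly bonded to C8, which bears two amino groups. The product is `C=[C:9]1C[CH:7]1[C:8](N)(N)[NH:2]N`, a three-membered carbon ring with the methylene group still attached to C9 outside it, and with N2 now sitting on C8 next to the two amino groups.

Reading one drawing against the other gives the list of changes. C9-C7 forms and closes the small ring. N2-C8 forms. N2-C9 breaks. C8-C7 drops to a single bond. The hydrazine group therefore moves from C9 to C8 while C9 and C7 join, and the four reacting atoms C9, C7, C8 and N2 make up a ring of four at the transition state.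

That leaves practical questions. Does N2 let go of C9 and then attach to C8, or is it held by both carbons on the way? Where along the path does the top of the hill lie? How high is that hill?

Two conventions are needed for what comes next: by bond order is meant the Wiberg bond order in the IAO basis, and barriers are counted from the minimum at the reactant end of the path; unless something else is named they are given in electronic energy, in the gas phase, at B3LYP-D3(BJ)/def2-SVP.

The place to look is the middle of the path, where N2 has a carbon on either side and C9 faces C7 across the closing ring. In the calculation, at 50% of the stretch of the path in which the bonds change the electronic energy at B3LYP-D3(BJ)/def2-SVP in the gas phase is 78.9 kcal/mol above the minimum at the reactant end of the path, with C9-C7 at 1.85 Å (bond order 0.48), N2-C8 at 1.63 Å (0.72), N2-C9 at 1.54 Å (0.83).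

As for the sequence on the nitrogen, along the path N2-C8 changes before N2-C9. For the ring closure against the departure of N2 from C9, along the path N2-C9 lags behind C9-C7.

Where is the summit? According to the computed path, the transition state lies at 56% of the stretch of the path in which the bonds change. Its height comes out as a barrier of 79.9 kcal/mol in electronic energy above the minimum at the reactant end of the path at B3LYP-D3(BJ)/def2-SVP in the gas phase. A single-point energy on the same geometry gives a barrier of 76.6 kcal/mol in electronic energy above the minimum at the reactant end of the path at ωB97M-V/def2-TZVP//B3LYP-D3(BJ)/def2-SVP in the gas phase.

Beyond the summit the thing to watch is the old link between N2 and C9, and with it the two new bonds that hold the cyclopropane and the triply nitrogen-substituted C8. The end of the stretch is where the product's bonding can be checked against the drawing, and the optimised path shows that at 100% of the stretch of the path in which the bonds change the electronic energy at B3LYP-D3(BJ)/def2-SVP in the gas phase is 46.6 kcal/mol above the minimum at the reactant end of the path, with C9-C7 at 1.50 Å (bond order 0.96), N2-C8 at 1.49 Å (0.92), N2-C9 at 2.24 Å (0.10).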